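In the reaction `C/[C:5](=[N:9]/[CH3:6])[CH2:1]C>>C[CH3:1].C[C-:5]=[N+:9]=[CH2:6]`, the reactant is the imine `C[CH2:1]/[C:5](C)=[N:9]\[CH3:6]`: the carbon C5 of its carbon-nitrogen double bond carries a methyl group and an ethyl group, and the nitrogen N9 carries a methyl group. The bonds that change in this step: a carbon-hydrogen bond forms, a carbon-carbon bond breaks, a carbon-hydrogen bond breaks and a carbon-nitrogen single bond becomes a double bond; the members of its class, steps that start from one molecule, drawn from two public data sets and recomputed here, share this pattern. For the class it counts which bonds change and which of them share an atom, nothing else in the molecule; no member has more than 10 non-hydrogen atoms. The ethyl group is attached to C5 through its methylene carbon C1, which carries a methyl group and two hydrogens. The carbon C6 on N9 carries three hydrogens, and H6 is one of them. As drawn, C6 and C1 lie on the same side of the imine double bond. The atoms C1, C5, N9 and C6 form the chain that links the two carbons between which H6 changes partner: C6-H6 breaks, C1-H6 forms and C1-C5 breaks. One molecule gives two. The first product is ethane, `C[CH3:1]`, in which C1 bears the former H6 in place of its bond to C5. In the second product, `[CH2:6]=[N+:9]=[C-:5]C`, C6-N9 rises to a double bond, and N9 stands between two double bonds, one to C5 and one to C6. That nitrogen is drawn with a formal positive charge. C5 bears the methyl group and a formal negative charge, and C6 is a methylene end. B3LYP-D3(BJ)/def2-SVP, gas phase, for energies, geometries and harmonic frequencies alike; in this class one molecule passes through the saddle point, and both barriers count from the minimum at the reactant end of the path. A barrier with zero-point energy is the electronic barrier plus the change in the energy that vibrations retain at absolute zero. -5.9 kcal/mol: that is the correction of this step, whose barrier is 85.9 kcal/mol in electronic energy and 80.0 kcal/mol with zero-point energy. The class is counted over 69 steps: their median correction is -5.8 kcal/mol, and four in five of them fall between -6.5 kcal/mol and -4.4 kcal/mol; the step told here lies inside that range. With 5.8 kcal/mol taken off, the electronic barrier met the barrier with zero-point energy within 1.4 kcal/mol in at least four of five counted steps; the same serves for a further step of the class. Checked on this step itself: 80.1 kcal/mol from the rule, 80.0 kcal/mol from the calculation, a distance of 0.1 kcal/mol, inside the margin.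

How often such an estimate holds was counted on some computed cases of the class; for further cases it may hold less often.

This step's electronic barrier is better taken from ωB97M-V/def2-TZVP, which on the same geometries gives 93.6 kcal/mol.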